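Start with the groups on the reacting atoms in `C[CH:2]=[N+:9]=[N-:1].C[C:6]#[C:3]C1CCCC1>>C[C@@H:2]1[N:9]=[N:1][C:3](C2CCCC2)=[C:6]1C`. C2 carries a methyl group and a hydrogen, C6 carries a methyl group, and C3 carries a cyclopentyl group. N9 and N1 carry no substituent.

As drawn, from left to right, this step is a 1,3-dipolar cycloaddition of a diazo compound to an alkyne.

What must change? Two bonds form, C2-C6 and N1-C3, and a ring of five atoms closes. C2-N9 drops to a single bond, and C6-C3 is triple on the left and double on the right.

How high should the climb be? The forecaster reasoned that methyl and cyclopentyl were both weakly electron-releasing alkyl groups. It concluded that neither frontier orbitals nor polarity would do much to lower the barrier. It judged that the cyclopentyl group on C3 would not badly obstruct the nitrogen end. A disubstituted alkyne with a monosubstituted diazo partner should then need somewhat more than the unsubstituted parent pair.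

How much energy should the step release? The forecaster argued that two sigma bonds would replace two weak pi interactions. It expected a strongly exothermic result because the diazo compound should stand high in energy.

What does the calculation say of the climb? Unless something else is named, an energy here is an electronic energy at ωB97M-V/def2-TZVP on geometries from B3LYP-D3(BJ)/def2-SVP in the gas phase and a barrier is counted from the separated molecules. On that footing the step has a barrier of 17.2 kcal/mol at ωB97M-V/def2-TZVP//B3LYP-D3(BJ)/def2-SVP in the gas phase, in electronic energy, above the separated molecules. The blind forecast of 19.0 kcal/mol for the barrier in electronic energy above the separated molecules at ωB97M-V/def2-TZVP//B3LYP-D3(BJ)/def2-SVP in the gas phase proved 1.8 kcal/mol too high, which counts as a hit.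

What happens to that number from one kind of energy to the next? Zero-point energy brings a barrier of 18.4 kcal/mol at ωB97M-V/def2-TZVP//B3LYP-D3(BJ)/def2-SVP in the gas phase, in electronic energy with zero-point energy, above the separated molecules. Enthalpy comes next, with a barrier of 17.8 kcal/mol at ωB97M-V/def2-TZVP//B3LYP-D3(BJ)/def2-SVP in the gas phase, in enthalpy, above the separated molecules. At B3LYP-D3(BJ)/def2-SVP in the gas phase, enthalpy in place of electronic energy moves the barrier, counted from the separated molecules, by 0.6 kcal/mol: the two values count as about the same.

Free energy is the next kind, and the step then has a barrier of 31.3 kcal/mol at ωB97M-V/def2-TZVP//B3LYP-D3(BJ)/def2-SVP in the gas phase, in free energy (harmonic, 1 atm), above the separated molecules. At B3LYP-D3(BJ)/def2-SVP in the gas phase, free energy (harmonic, 1 atm) in place of electronic energy raises the barrier, counted from the separated molecules, by 14.1 kcal/mol. Another treatment of the low modes leads to a barrier of 31.6 kcal/mol at ωB97M-V/def2-TZVP//B3LYP-D3(BJ)/def2-SVP in the gas phase, in free energy (low modes after Grimme, 1 atm), above the separated molecules.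

One choice remains. A standard state is the reference concentration at which every species is taken to stand when a free energy is quoted, a fixed pressure for a gas and a fixed molarity for dissolved molecules. The molar state gives a barrier of 29.4 kcal/mol at ωB97M-V/def2-TZVP//B3LYP-D3(BJ)/def2-SVP in the gas phase, in free energy (harmonic, 1 M), above the separated molecules. With the low modes treated as before, the step shows a barrier of 29.7 kcal/mol at ωB97M-V/def2-TZVP//B3LYP-D3(BJ)/def2-SVP in the gas phase, in free energy (low modes after Grimme, 1 M), above the separated molecules.

Where does the step lead? The path shows a -52.9 kcal/mol reaction energy at ωB97M-V/def2-TZVP//B3LYP-D3(BJ)/def2-SVP in the gas phase, in electronic energy, between the minima at the two ends of the path. Its ends also carry a -48.3 kcal/mol reaction energy at B3LYP-D3(BJ)/def2-SVP in the gas phase, in electronic energy, between the minima at the two ends of the path. The separate molecules have a -58.9 kcal/mol reaction energy at ωB97M-V/def2-TZVP//B3LYP-D3(BJ)/def2-SVP in the gas phase, in electronic energy, between the separate, relaxed molecules of the two sides. The blind forecast of -52.0 kcal/mol for the reaction energy in electronic energy between the separate, relaxed molecules of the two sides at ωB97M-V/def2-TZVP//B3LYP-D3(BJ)/def2-SVP in the gas phase proved 6.9 kcal/mol too high.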